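`[CH:6]#[N+:2][CH2-:9].C[C:5]#[C:7]c1cccnc1`

What does swapping the hydrogen on C6 for a methyl group do to the barrier?

Let us begin with the two reactions as drawn. The hydrogen member is `[CH:6]#[N+:2][CH2-:9].C[C:5]#[C:7]c1cccnc1>>C[C:5]1=[C:7](c2cccnc2)[CH:6]=[N:2][CH2:9]1`, and the methyl member is `C[C:6]#[N+:2][CH2-:9].C[C:5]#[C:7]c1cccnc1>>C[C:6]1=[N:2][CH2:9][C:5](C)=[C:7]1c1cccnc1`. Both use the alkyne `C[C:5]#[C:7]c1cccnc1`, in which C5 carries a methyl group and C7 carries the pyridine ring. The other partner is a chain of three atoms, C6, N2 and C9, and C9 is a methylene end. Two bonds form, C6-C7 and C9-C5. The product holds a five-membered ring with one nitrogen. The varied group stands directly on C6, an atom that gains a bond, and that bond joins it to C7, the carbon with the pyridine ring.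

From these structures, the forecaster reasoned that a methyl group on C6 should raise the highest occupied orbital of the chain slightly and that this would help the methyl member a little. The forecaster argued that the chain must bend at C6 during the approach and that the group on C6 would be pushed toward the pyridine ring on C7. It reasoned that a hydrogen would cost almost nothing there and that a methyl group would make the bending more expensive. The forecaster concluded that this penalty would outweigh the electronic help and expected the hydrogen member to have the lower barrier, by a gap to which it gave a figure.

What follows is electronic energy at ωB97M-V/def2-TZVP on geometries from B3LYP-D3(BJ)/def2-SVP in the gas phase wherever nothing else is named, with each barrier counted from the separated molecules. The blind forecast that the hydrogen member would have the lower barrier does not hold: the barrier in electronic energy above the separated molecules at ωB97M-V/def2-TZVP//B3LYP-D3(BJ)/def2-SVP in the gas phase for the methyl member, 9.2 kcal/mol, is lower than that for the hydrogen member, 11.7 kcal/mol. On the size of the gap, the blind forecast of 2.0 kcal/mol for the gap by which the hydrogen member would lie below the other, both barriers taken in electronic energy above the separated molecules at ωB97M-V/def2-TZVP//B3LYP-D3(BJ)/def2-SVP in the gas phase, came out 4.5 kcal/mol too large. Going from the hydrogen member to the methyl member, the barrier in electronic energy above the separated molecules at ωB97M-V/def2-TZVP//B3LYP-D3(BJ)/def2-SVP in the gas phase of the methyl member lies 2.5 kcal/mol below that of the hydrogen member.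

Now we can open up the two transition states, one bond at a time. The bond orders are of Wiberg's kind, in the IAO basis, at B3LYP-D3(BJ)/def2-SVP. Take C6-C7, the new bond at the carbon that carries the changed group. The two members are about the same in the C6-C7 distance, the mean share of their change in bond order that the two forming bonds have made and the synchronicity, all at the transition state. As for the place of the saddle point on the path, the transition state is early in both members.

Next, set each member's two new bonds beside each other. C6-C7 at the transition state of the hydrogen member, 2.50 Å, is longer than C9-C5, 2.38 Å. C6-C7 at the transition state of the methyl member, 2.48 Å, and C9-C5, 2.46 Å, are about the same.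

Where does the step end? The reaction energy in electronic energy between the separate, relaxed molecules of the two sides at ωB97M-V/def2-TZVP//B3LYP-D3(BJ)/def2-SVP in the gas phase for the hydrogen member, -93.1 kcal/mol, is higher than that for the methyl member, -94.9 kcal/mol.

Back at the transition state, C9-C5 is the new bond at the methylene end, two atoms along the chain from the changed group. C9-C5 at the transition state of the methyl member, 2.46 Å, is longer than that bond at the transition state of the hydrogen member, 2.38 Å.

Does the C9-C5 distance at the transition state go along with the barrier here?

In this pair the lower barrier in electronic energy above the separated molecules at ωB97M-V/def2-TZVP//B3LYP-D3(BJ)/def2-SVP in the gas phase goes with the longer C9-C5 distance at the transition state.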